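The forecaster could see the two drawn structures, the list of bonds that change, and the method to be used. It could see no energy, no distance and no bond order. The starting material is `N[C:5](C[CH2:9]O)=[O:6]`, an open chain with an amide group at one end and a hydroxyl-bearing carbon, C9, at the other. The product is `N[C@@:5]1([OH:6])C[C@@H:9]1O`, in which a ring of three carbon atoms carries the amino group and two hydroxyl groups.

What has to happen can be read from the drawings. C5-C9 forms and closes the ring. C9-H9 breaks, and O6-H9 forms, so the hydrogen moves from carbon to the carbonyl oxygen. C5-O6 drops to a single bond. The reacting atoms C5, O6, H9 and C9 make up a ring of four atoms at the transition state.

How costly did this look? The forecaster reasoned that the stabilisation of the amide group would be destroyed as C5 becomes a saturated ring carbon. It reasoned that the small ring would make the product costly. The hydrogen was expected to bridge carbon and oxygen at a badly bent angle, with nothing at hand to relay it. The forecaster thought that the hydroxyl group on C9 would do nothing much to help. The barrier was therefore expected to lie above those usual for pericyclic reactions.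

Where should the transition state lie? The forecaster argued that a step leading to so costly a product should have a transition state like that product. The new carbon-carbon contact was expected to be drawn in, though still longer than a single bond. The carbon-hydrogen bond was expected to be stretched, with the hydrogen already closer to oxygen.

Now the energy. For what comes next, energies are given in electronic energy at ωB97M-V/def2-TZVP//B3LYP-D3(BJ)/def2-SVP in the gas phase, unless something else is named, and a barrier is counted from the minimum at the reactant end of the path. The climb from the open chain comes out as a barrier of 84.6 kcal/mol in electronic energy above the minimum at the reactant end of the path at ωB97M-V/def2-TZVP//B3LYP-D3(BJ)/def2-SVP in the gas phase. The blind forecast of 85.0 kcal/mol for the barrier in electronic energy above the minimum at the reactant end of the path at ωB97M-V/def2-TZVP//B3LYP-D3(BJ)/def2-SVP in the gas phase came out 0.4 kcal/mol too high, which counts as a hit.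

How close have the two carbons come? The optimised saddle point has C5-C9 measuring 2.23 Å at the transition state; for reference, the closed ring has C5-C9 measuring 1.52 Å at the product end of the path. On this distance, the blind forecast of 2.15 Å for C5-C9 at the transition state came out 0.08 Å too short, which counts as a hit.

Where is the hydrogen? The chain starts with C9-H9 measuring 1.11 Å at the reactant end of the path. The saddle point shows C9-H9 measuring 2.13 Å at the transition state and O6-H9 measuring 1.00 Å. As for the bond that breaks, the forecast of 1.40 Å for C9-H9 came out 0.73 Å too short.

How far has each bond changed? Here by bond order is meant the Wiberg bond order in the IAO basis, by charge the IAO charge, at B3LYP-D3(BJ)/def2-SVP. In the calculation C9-H9 has covered 87% of the way to its product bond order at the transition state, and O6-H9 has covered 84% of the way to its product bond order. For the ring closure, C5-C9 has covered 27% of the way to its product bond order. On average the three forming and breaking bonds stand at 66% of their change in bond order. That leaves the place of the saddle point on the path: the blind forecast that the transition state would be late holds: the transition state is late.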